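The bonds that have to be made and broken in `CC(=O)C1(C)CC[C:3](=[O+:5][O-:1])[CH2:6]C1>>CC(=O)[C@@]1(C)CC[C:3]([O:5][OH:1])=[CH:6]C1` are H6-O1, which forms, and H6-C6, which breaks. The step drawn here, read from left to right, is a 1,4-shift of a hydrogen from the syn alkyl group of a carbonyl oxide to its end oxygen.

Reading the reactant atom by atom, H6 is bonded to C6, a ring carbon that carries a second hydrogen. C6 is joined to C3, C3 to O5 and O5 to O1, so the atoms run in a chain from the hydrogen that moves to the oxygen that receives it. O5 bears a formal positive charge and O1 a formal negative charge. The ring has six members. The carbon opposite C3 holds a methyl group and an acetyl group, and the drawing changes no bond to either group. That carbon has no stereo mark in the reactant and has one in the product.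

In the drawn product, the former H6 is bonded to O1, C6 keeps its second hydrogen, and both formal charges are gone. C6-C3 rises to a double bond and C3-O5 drops to a single bond. The drawings name the atoms involved; they give no height for a barrier and no place for the transition state. Those come from the calculation.

Energies enter from here on: unless the sentence names something else, read every energy as electronic energy at B3LYP-D3(BJ)/def2-SVP in the gas phase and every barrier as measured from the minimum at the reactant end of the path. For the bonds, the bond orders are of Wiberg's kind, in the IAO basis.

Where does the transition state lie? The transition state comes at 35% of the stretch of the path in which the bonds change. For H6, with its bonds to O1 and C6, the point at 35% of the stretch of the path in which the bonds change has an electronic energy at B3LYP-D3(BJ)/def2-SVP in the gas phase of 14.7 kcal/mol above the minimum at the reactant end of the path, with 1.37 Å for H6-O1 (bond order 0.37), 1.34 Å for H6-C6 (0.50).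

How far have the two bonds gone in their change at that saddle point? The two forming and breaking bonds have made 43% of their change in bond order at the transition state, on average: by that measure (under 40% early, over 60% late) it is central; where it lies on the way, in per cent of the stretch, is another measure.

How high is the barrier to moving H6 from C6 to O1? The climb comes out as a barrier of 14.7 kcal/mol in electronic energy above the minimum at the reactant end of the path at B3LYP-D3(BJ)/def2-SVP in the gas phase. Beside it stands a barrier of 14.5 kcal/mol in electronic energy above the minimum at the reactant end of the path at ωB97M-V/def2-TZVP//B3LYP-D3(BJ)/def2-SVP in the gas phase.

The path has a single stage. Then the bonds to look at are again H6-O1 and H6-C6: the point at 97% of the stretch of the path in which the bonds change has an electronic energy at B3LYP-D3(BJ)/def2-SVP in the gas phase of 10.2 kcal/mol below the minimum at the reactant end of the path, with 0.98 Å for H6-O1 (bond order 0.81), 2.03 Å for H6-C6 (0.04). At 97% of that stretch the path is not yet at its end: the energy there lies 8.6 kcal/mol above the minimum at the product end of the path. The calculation gives a reaction energy of -18.8 kcal/mol in electronic energy between the minima at the two ends of the path at B3LYP-D3(BJ)/def2-SVP in the gas phase.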